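`O=[C:3]([N:1]=[N+:9]=[N-:4])[C:2]1(C2OCCO2)CCC1>>[N:4]#[N:9].O=[C:3]=[N:1][C:2]1(C2OCCO2)CCC1`

`COc1ccc([C:2]2([C:3](=O)[N:1]=[N+:9]=[N-:4])CCC2)cc1>>COc1ccc([C:2]2([N:1]=[C:3]=O)CCC2)cc1.[N:9]#[N:4]`

One class holds both reactions shown: taken from left to right as drawn, either one is a Curtius rearrangement.

The one change between the two structures is the group on C2: a 1,3-dioxolan-2-yl ring in the 1,3-dioxolan-2-yl member, a 4-methoxyphenyl ring in the 4-methoxyphenyl member. The left-hand side of each reaction is one molecule, an acyl azide: C2, a carbon of a cyclobutane ring, carries the carbonyl carbon C3, and C3 carries the azide chain N1, N9, N4. The right-hand side is two molecules, an isocyanate and dinitrogen, the latter made of N9 and N4. Bond changes are identical in both members, so one list will do. New on the right-hand side: C2-N1. Gone from the left-hand side: C2-C3 and N1-N9. C3-N1 rises to a double bond. N9-N4, drawn double on the left-hand side, is a triple bond on the right-hand side. Now the group. It stands directly on C2 on both sides, so it sits on an atom whose bonds change, next to C3 on the left-hand side and next to N1 on the right-hand side. The 1,3-dioxolan-2-yl group is attached to C2 through its carbon between the two ring oxygens, the 4-methoxyphenyl group through the ring carbon opposite the methoxy group.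

Reactants and products keep their gas-phase structures, and the solvent model is applied to these in a single-point calculation; the reaction energies compared are electronic ones, from the single level B3LYP-D3(BJ)/def2-SVP; a reaction energy is, for both members, the difference between the separate, relaxed molecules of the two sides, left-hand side subtracted from right-hand side; lower means further towards the negative; at 1.0 kcal/mol or less apart, two reaction energies are too close to call.

The reaction energies in the gas phase are -48.7 kcal/mol (the 1,3-dioxolan-2-yl member) and -43.6 kcal/mol (the 4-methoxyphenyl member), so that the 1,3-dioxolan-2-yl member lies 5.1 kcal/mol lower.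

In a conductor-like polarizable continuum model of acetonitrile the reaction energy of the 1,3-dioxolan-2-yl member is -47.3 kcal/mol and that of the 4-methoxyphenyl member -43.0 kcal/mol; the 1,3-dioxolan-2-yl member's reaction energy is the lower of the two, by 4.3 kcal/mol.

Run the 4-methoxyphenyl member's reaction forwards and the 1,3-dioxolan-2-yl member's backwards, on paper: the energy of that exchange is the 4-methoxyphenyl member's reaction energy less the 1,3-dioxolan-2-yl member's.

From the gas phase to the conductor-like model of acetonitrile, +1.4 kcal/mol is the shift of the 1,3-dioxolan-2-yl member's reaction energy and +0.6 kcal/mol that of the 4-methoxyphenyl member's; with its sign, the difference is +5.1 kcal/mol before and +4.3 kcal/mol after the change, 0.8 kcal/mol apart.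

For 297 pairs from 203 reactions of the class, this change of medium shifts a reaction energy by 0.6 kcal/mol and the difference within a pair by 0.4 kcal/mol, median sizes; in eight pairs out of ten the difference changes by at most 0.9 kcal/mol; a lower member is named in the gas phase in 148 pairs; in the conductor-like model of acetonitrile that member stays lower in 124, gives way in none, and the call is too close in 24; this pair was itself counted.

If the pair is a new one of this class, the difference in the conductor-like model of acetonitrile can be put equal to the one in the gas phase, a rule that is off by 0.9 kcal/mol or less eight times out of ten; of the 148 ranked pairs the ranking survives in 124; single reaction energies are shifted more, but less than twice as much: 0.6 kcal/mol against 0.4 kcal/mol in the median; the accuracy of the continuum model is not what these counts test.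

The rule, applied to this pair, misses by 0.8 kcal/mol, within the 0.9 kcal/mol allowed; in the gas phase as in the conductor-like model of acetonitrile, the lower reaction energy belongs to the 1,3-dioxolan-2-yl member.

How often such an estimate holds was counted on some computed cases of the class; for further cases it may hold less often.

On the same geometries the more reliable ωB97M-V/def2-TZVP gives gas-phase reaction energies of -58.1 kcal/mol for the 1,3-dioxolan-2-yl member and -53.4 kcal/mol for the 4-methoxyphenyl member.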